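`CO[C:2](C)=[C:1]=O.CCC[CH:4]=[O:6]>>CCC[C@@H:4]1[C@:2](C)(OC)[C:1](=O)[O:6]1`

`CC[C:2](C)=[C:1]=O.CCC[CH:4]=[O:6]>>CCC[C@@H:4]1[C@:2](C)(CC)[C:1](=O)[O:6]1`

One class holds both reactions shown: taken from left to right as drawn, either one is a [2+2] cycloaddition of a ketene with a carbonyl compound to a beta-lactone.

The single change lies on C2 of the ketene: the methoxy member has a methoxy group there, bound through its oxygen, and the ethyl member has an ethyl group, bound through a methylene carbon. In both members the left-hand side holds two separate molecules, the ketene and butanal. In the ketene, C2 is doubly bonded to C1, which also carries a doubly bonded oxygen. In butanal, C4 is the aldehyde carbon, doubly bonded to O6. The right-hand side of each reaction holds one molecule, a beta-lactone with a four-membered ring. Going round that ring, the atoms are C1, C2, C4 and O6. Two bonds stand on the right-hand side that the left-hand side lacks: C2-C4, which joins the ketene to the aldehyde carbon, and C1-O6, which closes the ring. C2-C1 drops to a single bond, and C4-O6 drops to a single bond; no link between two atoms is gone entirely. The changed group sits directly on C2, an atom whose bonds change, on both sides. On the left-hand side C2 is the ketene's end carbon, next to C1. On the right-hand side C2 is the ring carbon between C1 and C4.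

The reaction energies compared are electronic ones, for the gas phase; reactants and products keep the structures optimised at B3LYP-D3(BJ)/def2-SVP, at whichever level their energy is computed; lower means more negative or less positive, and a lower member is named only where the two differ by more than 1.0 kcal/mol; for both members the reaction energy is taken between the separate, relaxed molecules of the two sides, right-hand side less left-hand side.

The methoxy member's reaction energy at M06-2X/def2-TZVP amounts to -41.9 kcal/mol, the ethyl member's to -33.3 kcal/mol: the methoxy member is lower in reaction energy by 8.6 kcal/mol.

The reaction energies at ωB97M-V/def2-TZVP are -44.0 kcal/mol (the methoxy member) and -35.6 kcal/mol (the ethyl member); the methoxy member's reaction energy is the lower of the two, by 8.4 kcal/mol.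

The ethyl member's reaction energy less the methoxy member's equals the energy of an exchange on paper, in which the ethyl member's reaction runs forwards and the methoxy member's backwards.

As the level changes, the methoxy member's reaction energy shifts by -2.1 kcal/mol, the ethyl member's by -2.3 kcal/mol; the difference was +8.6 kcal/mol and becomes +8.4 kcal/mol: a change of 0.2 kcal/mol.

For this class the count runs over 461 pairs, which draw on 357 reactions: 0.3 kcal/mol is the median size of a difference's change, 1.6 kcal/mol that of a reaction energy's shift; in eight pairs out of ten the change is 0.5 kcal/mol or less; ranking is possible at M06-2X/def2-TZVP for 388 pairs: at ωB97M-V/def2-TZVP the ranking comes out the same in 384, opposite in none, too close to call in 4; this pair was itself counted.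

If a further pair from the class is to be judged, the difference at M06-2X/def2-TZVP is kept as the estimate at ωB97M-V/def2-TZVP, with 0.5 kcal/mol either way covering eight cases out of ten; of the 388 ranked pairs the ranking survives in 384; one reaction energy alone shifts by 1.6 kcal/mol in the median, at least double the 0.3 kcal/mol of a difference; the 0.5 kcal/mol reflects how the differences scatter, not how accurate either level is.

This pair: a change of 0.2 kcal/mol in the difference, within the 0.5 kcal/mol that covers eight pairs in ten; and the methoxy member keeps the lower reaction energy from M06-2X/def2-TZVP to ωB97M-V/def2-TZVP.

How often such an estimate holds was counted on some computed cases of the class; for further cases it may hold less often.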